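Let us begin with the ring of atoms in which the bonds change at the saddle point of this reaction: `C=C(N(C)N)[CH:1]=[O:4].[H][H]>>C=C(N(C)N)[CH2:1][OH:4]`. A carbon-hydrogen bond forms, a hydrogen-oxygen bond forms, a hydrogen-hydrogen bond breaks and a carbon-oxygen double bond becomes a single bond: this step and the other members of its class, steps that start from two molecules, taken from a public data set and computed anew, share this pattern of bonds. In the steps of one class the same bonds change and the same ones share an atom; the members have at most 9 non-hydrogen atoms.

What are you looking at on the left? The first molecule is an aldehyde. Its carbonyl carbon, C1, is double-bonded to O4 and carries one unnamed hydrogen of its own, and its remaining bond runs to an unlabelled carbon. That carbon bears a terminal methylene group through a double bond, and also a nitrogen. This nitrogen carries a methyl group and an amino group. O4 has no other neighbour. The second molecule is plain molecular hydrogen: two atoms, Ha and Hb, joined by a single bond and bearing nothing else.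

Which atoms make up the ring? There are four of them at the saddle point: C1, O4, Ha and Hb. And what happens to the bonds among them? Ha-Hb breaks. The atom Hb goes to carbon, where C1-Hb forms. The atom Ha goes to oxygen, where O4-Ha forms. C1-O4 drops to a single bond. What do you find in the product? C1 now bears two hydrogens and O4 bears Ha: the aldehyde has become a primary alcohol.

One level throughout, B3LYP-D3(BJ)/def2-SVP, geometries and harmonic frequencies included; 298.15 K, ideal gases at 1 atm each; in this class two molecules meet at the saddle point; each barrier is taken from the separated molecules. The Gibbs free energy of activation is the electronic barrier plus the changes in zero-point energy and thermal enthalpy, plus the entropy term, which is minus the temperature times the change in entropy. This step's barrier is 72.4 kcal/mol in electronic energy and 82.0 kcal/mol in free energy: a correction of +9.6 kcal/mol. Taken alone the entropy term amounts to +8.8 kcal/mol; joining two freely moving molecules into one unit at the saddle point trades translation and rotation for vibration. In the 44 steps counted for this class the median correction is +8.9 kcal/mol, four in five from +8.0 kcal/mol to +10.2 kcal/mol; this step's correction lies inside that range. An estimate for a further step of the class: its electronic barrier and 8.9 kcal/mol on top, give or take 1.3 kcal/mol; at least four counted steps in five bear that out. This step's own sum, 81.3 kcal/mol, misses the computed 82.0 kcal/mol by 0.7 kcal/mol: inside the margin.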